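`CO[c:8]1o[cH:1][cH:9][cH:6]1.C1CC([CH:7]=[O:2])C1`

Notes to self, furan plus aldehyde. The methoxy group sits on C8, one of the two ring carbons next to the furan oxygen; the other such carbon, C1, carries only hydrogen. C7 is the aldehyde carbon, double-bonded to O2 and carrying a cyclobutyl group. The step as drawn: `CO[c:8]1o[cH:1][cH:9][cH:6]1.C1CC([CH:7]=[O:2])C1>>CO[C@:8]12O[C@H:1]([CH:9]=[CH:6]1)[O:2][C@H:7]2C1CCC1`. As drawn, from left to right, this step is a hetero-Diels-Alder reaction of a diene with a heterodienophile.

Reading the drawing: two bonds form, C8-C7 and C1-O2, and the furan oxygen ends up as a one-atom bridge between C8 and C1. C6-C9 rises to a double bond. C8-C6 drops to a single bond, C9-C1 drops to a single bond, and C7-O2 drops to a single bond. At the transition state the reacting atoms form a ring of six atoms, and this path is the exo one.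

How high should the climb be? The methoxy group on C8 would push electron density into the ring. The forecaster reasoned that this donor and the polarised carbonyl should make the barrier lower than for plain furan adding to a simple alkene. It also expected the aldehyde to be a weak dienophile and the furan's ring stabilisation to be a price that must be paid. For the end of the path, the forecaster weighed the lost carbonyl pi bond and ring stabilisation against one new carbon-carbon and one new carbon-oxygen sigma bond. It expected the adduct to sit below the separated molecules.

Time for energies: here the level is ωB97M-V/def2-TZVP//B3LYP-D3(BJ)/def2-SVP in the gas phase, energies are told in electronic energy and a barrier is measured from the separated molecules, save where something else is named. The calculation places the saddle point at a 24.8 kcal/mol barrier at ωB97M-V/def2-TZVP//B3LYP-D3(BJ)/def2-SVP in the gas phase, in electronic energy, above the separated molecules. On the height of that saddle point, the blind forecast of 23.0 kcal/mol for the barrier in electronic energy above the separated molecules at ωB97M-V/def2-TZVP//B3LYP-D3(BJ)/def2-SVP in the gas phase was 1.8 kcal/mol too low, which counts as a hit.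

That was bare electronic energy, and other kinds of energy come next. Zero-point energy is the vibrational energy that a molecule keeps even at absolute zero. With that term included, the same saddle point stands at a 26.2 kcal/mol barrier at ωB97M-V/def2-TZVP//B3LYP-D3(BJ)/def2-SVP in the gas phase, in electronic energy with zero-point energy, above the separated molecules. Enthalpy comes next, with a 25.4 kcal/mol barrier at ωB97M-V/def2-TZVP//B3LYP-D3(BJ)/def2-SVP in the gas phase, in enthalpy, above the separated molecules. Free energy then brings a 39.9 kcal/mol barrier at ωB97M-V/def2-TZVP//B3LYP-D3(BJ)/def2-SVP in the gas phase, in free energy (harmonic, 1 atm), above the separated molecules. Treating the low modes after Grimme brings a 40.2 kcal/mol barrier at ωB97M-V/def2-TZVP//B3LYP-D3(BJ)/def2-SVP in the gas phase, in free energy (low modes after Grimme, 1 atm), above the separated molecules. The other standard state comes with a 38.0 kcal/mol barrier at ωB97M-V/def2-TZVP//B3LYP-D3(BJ)/def2-SVP in the gas phase, in free energy (harmonic, 1 M), above the separated molecules and a 38.3 kcal/mol barrier at ωB97M-V/def2-TZVP//B3LYP-D3(BJ)/def2-SVP in the gas phase, in free energy (low modes after Grimme, 1 M), above the separated molecules.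

Now the starting point of the count. The other zero is the complex that the two partners form, and from there the calculation has a 28.1 kcal/mol barrier at ωB97M-V/def2-TZVP//B3LYP-D3(BJ)/def2-SVP in the gas phase, in electronic energy, above the complex of the two partners. In free energy the same zero comes with a 32.7 kcal/mol barrier at ωB97M-V/def2-TZVP//B3LYP-D3(BJ)/def2-SVP in the gas phase, in free energy (harmonic, 1 M), above the complex of the two partners. Next, the distance between the two zeros. Counted from the complex of the two partners the barrier in electronic energy at B3LYP-D3(BJ)/def2-SVP in the gas phase is 5.6 kcal/mol higher than counted from the separated molecules. One caution: in a basis of this size each partner borrows the other's basis functions once the two are close, which lowers the complex and the transition state by a few kcal/mol against the separated molecules (basis-set superposition).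

Last comes where the step leads. The two sides show a reaction energy of -2.2 kcal/mol at ωB97M-V/def2-TZVP//B3LYP-D3(BJ)/def2-SVP in the gas phase, in electronic energy, between the separate, relaxed molecules of the two sides. The blind forecast of -6.0 kcal/mol for the reaction energy in electronic energy between the separate, relaxed molecules of the two sides at ωB97M-V/def2-TZVP//B3LYP-D3(BJ)/def2-SVP in the gas phase was 3.8 kcal/mol too low. The path has a reaction energy of 1.0 kcal/mol at ωB97M-V/def2-TZVP//B3LYP-D3(BJ)/def2-SVP in the gas phase, in electronic energy, between the minima at the two ends of the path. The geometry level gives a reaction energy of 7.5 kcal/mol at B3LYP-D3(BJ)/def2-SVP in the gas phase, in electronic energy, between the minima at the two ends of the path.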